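`CCC[N:1]1[C:6](=[O:8])[C:4](=[O:7])[CH:9]=[C:2]1c1ccccc1`

The nitrogen N1 of the reactant carries a propyl group, and its ring neighbour C2 carries a phenyl group. The other ring neighbour of N1 is C6, a carbonyl carbon with its oxygen O8. C6 is joined on its other side to C4, a second carbonyl carbon with its oxygen O7, so the two carbonyl groups stand side by side in the ring. C4 is joined to C9, a ring carbon that bears one hydrogen, and C9 is joined to C2 by a double bond. The reactant `CCCN1C(=O)C(=O)C=C1c1ccccc1` is thus a five-membered ring of one nitrogen and four carbons. With labels on the reacting atoms, the step is `CCC[N:1]1[C:6](=[O:8])[C:4](=[O:7])[CH:9]=[C:2]1c1ccccc1>>CCC/[N:1]=[C:2](\c1ccccc1)[CH:9]=[C:4]=[O:7].[C-:6]#[O+:8]`. As drawn, from left to right, this step is a loss of carbon monoxide from a pyrrole-2,3-dione to an imidoylketene.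

One molecule gives two, `CCC/[N:1]=[C:2](/[CH:9]=[C:4]=[O:7])c1ccccc1` and `[C-:6]#[O+:8]`. Two bonds break and none forms. N1-C6 breaks, and the ring is open at the nitrogen. C6-C4 breaks as well, and C6 then has O8 as its one partner. C6-O8 rises to a triple bond, and the small product is drawn with a formal negative charge on C6 and a formal positive charge on O8. The other three ring bonds stay in place in the open chain that runs from N1 through C2 and C9 to C4, each drawn with another order. N1-C2 rises to a double bond, which makes the imine unit of the product. C9-C2 drops to a single bond. C4-C9 rises to a double bond. In the product, C4 stands between C9 and O7 with a double bond to each, and this is the ketene unit. The propyl group remains on N1, the phenyl group remains on C2, and the hydrogen remains on C9. C2 therefore links the imine unit to the ketene unit and holds the phenyl group as its third substituent. The larger product carries no formal charge.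

Energies are electronic, at B3LYP-D3(BJ)/def2-SVP in the gas phase, counted from the minimum at the reactant end of the path; how far a bond has come means the share made of its change in Wiberg bond order between the path's two ends. 45.9 kcal/mol up to the saddle point, +38.0 kcal/mol from end to end of the path. The saddle point has N1-C6 at 2.10 Å (bond order 0.32) and C6-C4 at 2.28 Å (bond order 0.24). There the two breaking bonds have come 73% of their way on the mean; in its class, 227 steps computed alike, the median is 74% and eight of ten lie between 71% and 77%: this step lies inside that span. Halved at the median of their reaction energies, +38.0 kcal/mol, these steps show a median of 73% at the saddle points of the less uphill half and of 76% in the other half: in this class the bonds have come less far at the saddle points of the less uphill steps; this step is of the less uphill half. Its class beside two others computed alike, in the order of their median reaction energies; each gives that median and the median of how far the bonds have come at the saddle points: a gas-phase shift of a hydrogen from oxygen to silicon within the Lewis adduct of a silylene with a single water or alcohol molecule, the second half of the insertion into the O-H bond, 101 steps: -55.2 kcal/mol, 60%; a concerted [3,3] rearrangement of an O-allylic thiono compound to the S-allylic thiolo compound, 205 steps: -11.7 kcal/mol, 42%; this step's class, 227 steps: +38.0 kcal/mol, 74%. Eight of ten or more of the steps of this step's class keep within 3 points of its median; allow for as much on a next step of the class; less far the less uphill that next step is. This step's reaction energy is better taken from ωB97M-V/def2-TZVP, which on the same geometries gives +29.4 kcal/mol. At ωB97M-V/def2-TZVP the median reaction energy for this step's class would be about +29 kcal/mol in place of +38.0 kcal/mol.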